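`CCC(=O)[N-:9][N+:5](C)=[CH2:7].N#CC[CH:4]=[CH2:3]>>CCC(=O)[N:9]1[N:5](C)[CH2:7][CH2:3][C@H:4]1CC#N`

`CCC(=O)[N-:9][N+:5](C)=[CH2:7].C[CH:4]=[CH2:3]>>CCC(=O)[N:9]1[N:5](C)[CH2:7][CH2:3][C@H:4]1C`

Read from left to right, both reactions drawn here are of one class: each is a 1,3-dipolar cycloaddition of an azomethine imine to an alkene.

The cyanomethyl member and the methyl member start from one and the same azomethine imine. Its chain begins with a propanoyl group on N9, which carries the formal negative charge. N9 is bonded to N5, which bears the formal positive charge and a methyl group, and N5 is double-bonded to the methylene carbon C7. Each alkene partner has a bare methylene end, C3, double-bonded to C4, a carbon with one hydrogen and one substituent.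

The bond work is the same in both reactions: C7-C3 forms and N9-C4 forms, C7-N5 drops to a single bond, C3-C4 drops to a single bond, and no bond breaks.

The one change is the group on C4. The cyanomethyl member has a methylene carrying a cyano group there. The methyl member has a plain methyl group there, which makes its alkene propene. This group sits directly on a reacting atom, the carbon that takes the new bond to N9, with one methylene between the cyano group and C4.

Each product is a saturated five-membered ring with two neighbouring nitrogens, a pyrazolidine. The ring runs N9, N5, C7, C3, C4 and back to N9. It keeps the propanoyl group on N9, the methyl group on N5 and the changed group on C4, drawn as a stereocentre.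

Two barriers that lie 1.0 kcal/mol or less apart count as too close to call; a barrier means, for both members, the height above the separated molecules; one set of geometries, from B3LYP-D3(BJ)/def2-SVP, serves both levels; the barriers are given in electronic energy, in the gas phase. The members are compared by their endo transition states, and the exo ones are left out.

The cyanomethyl member's barrier stands at 4.7 kcal/mol and the methyl member's at 7.0 kcal/mol at B3LYP-D3(BJ)/def2-SVP; the cyanomethyl member's is the lower by 2.3 kcal/mol.

At B3LYP-D3(BJ)/def2-TZVP the barrier is 9.1 kcal/mol for the cyanomethyl member and 10.6 kcal/mol for the methyl member: the cyanomethyl member has the lower barrier, by 1.5 kcal/mol.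

Between B3LYP-D3(BJ)/def2-SVP and B3LYP-D3(BJ)/def2-TZVP the two barriers move by +4.4 kcal/mol (the cyanomethyl member) and +3.6 kcal/mol (the methyl member); with its sign, as the methyl member's barrier less the cyanomethyl member's, the gap reads +2.3 kcal/mol and then +1.5 kcal/mol: a move of 0.8 kcal/mol.

Over 105 counted pairs, made of 134 reactions of this class, a single barrier moves by a median of 4.7 kcal/mol, the gap of a pair by a median of 0.4 kcal/mol, signs left aside; eight of ten gaps stay within 0.8 kcal/mol; 79 of the pairs have a gap that is called at B3LYP-D3(BJ)/def2-SVP: at B3LYP-D3(BJ)/def2-TZVP the order is kept in 71 of these, turned round in 1 and too close to call in 7; this pair is one of those counted.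

Where a further pair of the class comes in, the gap at B3LYP-D3(BJ)/def2-TZVP is usually found within 0.8 kcal/mol of the gap at B3LYP-D3(BJ)/def2-SVP; against a gap's 0.4 kcal/mol, a barrier's own median move is 4.7 kcal/mol: twice as much or more; how true either level is lies outside these numbers.

With 0.8 kcal/mol, the move of this pair's gap lies within the allowance of 0.8 kcal/mol; the order of the two holds, with the cyanomethyl member the lower at B3LYP-D3(BJ)/def2-SVP as at B3LYP-D3(BJ)/def2-TZVP.

How often such an estimate holds was counted on some computed cases of the class; for further cases it may hold less often.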